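Which of all these numbers is really the barrier of this step?

Let us start with the molecules and leave the numbers aside for a moment. Here is the step as drawn: `C/[CH:9]=[CH:1]/[CH:5]=[CH:8]/C=O.FC(F)C[CH:6]=[O:4]>>C[C@@H:9]1[CH:1]=[CH:5][C@H:8](C=O)[O:4][C@@H:6]1CC(F)F`. Along the chain of carbons C9, C1, C5 and C8, the end atom C9 carries a methyl group and the other end atom C8 carries an aldehyde group. The partner is an aldehyde as well: C6 and O4 are its carbonyl atoms, and C6 carries a methylene group that leads on to a carbon with two fluorines.

As drawn, from left to right, this step is a hetero-Diels-Alder reaction of a diene with a heterodienophile.

Two bonds form, C9-C6 and C8-O4, and they close a ring of six atoms. C6-O4 drops to a single bond, C9-C1 and C5-C8 each drop to a single bond, and C1-C5 rises to a double bond. The transition state of this step is endo.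

Now the open questions. How high does the saddle point stand above the two separated molecules? Where does it stand once zero-point energy enters, where in enthalpy, and where in free energy? What do the treatment of low modes and the standard state do to that figure? And where does the step end?

The level is ωB97M-V/def2-TZVP//B3LYP-D3(BJ)/def2-SVP in the gas phase, the energies are given in electronic energy and a barrier is counted from the separated molecules, unless something else is named. On that convention the step has a 28.9 kcal/mol barrier at ωB97M-V/def2-TZVP//B3LYP-D3(BJ)/def2-SVP in the gas phase, in electronic energy, above the separated molecules.

The first term to bring in is the zero-point energy, and the step then shows a 31.1 kcal/mol barrier at ωB97M-V/def2-TZVP//B3LYP-D3(BJ)/def2-SVP in the gas phase, in electronic energy with zero-point energy, above the separated molecules. Taken as a shift, at B3LYP-D3(BJ)/def2-SVP in the gas phase, electronic energy with zero-point energy in place of electronic energy raises the barrier, counted from the separated molecules, by 2.2 kcal/mol.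

Enthalpy is the next kind of energy. The enthalpy of activation is the difference in enthalpy between the transition state and the separated reactants, with zero-point and thermal terms included. For this step the calculation arrives at a 30.2 kcal/mol barrier at ωB97M-V/def2-TZVP//B3LYP-D3(BJ)/def2-SVP in the gas phase, in enthalpy, above the separated molecules.

Free energy comes next, and here the step has a 44.5 kcal/mol barrier at ωB97M-V/def2-TZVP//B3LYP-D3(BJ)/def2-SVP in the gas phase, in free energy (harmonic, 1 atm), above the separated molecules. Put as a shift, at B3LYP-D3(BJ)/def2-SVP in the gas phase, free energy (harmonic, 1 atm) in place of electronic energy raises the barrier, counted from the separated molecules, by 15.6 kcal/mol.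

The treatment of the low modes is a further choice, and the Grimme treatment brings a 45.4 kcal/mol barrier at ωB97M-V/def2-TZVP//B3LYP-D3(BJ)/def2-SVP in the gas phase, in free energy (low modes after Grimme, 1 atm), above the separated molecules.

The standard state is the last choice. Going over to the molar standard state, the harmonic treatment gives a 42.6 kcal/mol barrier at ωB97M-V/def2-TZVP//B3LYP-D3(BJ)/def2-SVP in the gas phase, in free energy (harmonic, 1 M), above the separated molecules. With the Grimme treatment, the same standard state gives a 43.5 kcal/mol barrier at ωB97M-V/def2-TZVP//B3LYP-D3(BJ)/def2-SVP in the gas phase, in free energy (low modes after Grimme, 1 M), above the separated molecules.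

So the answer to your question is that each of these belongs to the same saddle point, and each has to carry its own description.

That leaves the end of the step. The step ends with a reaction energy of -17.1 kcal/mol at ωB97M-V/def2-TZVP//B3LYP-D3(BJ)/def2-SVP in the gas phase, in electronic energy, between the minima at the two ends of the path. It also has a reaction energy of -12.5 kcal/mol at B3LYP-D3(BJ)/def2-SVP in the gas phase, in electronic energy, between the minima at the two ends of the path.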